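`c1ccc(O[C:8]([CH:5]=[C:7]=[O:6])=[O:2])cc1.c1csc([CH:3]=[O:9])c1`

The carbonyl carbon C8 carries a phenoxy group and the carbonyl oxygen O2, and its third neighbour, C5, bears one hydrogen and opens the ketene unit that ends in C7 and O6; the aldehyde carbon C3 bears one hydrogen, the oxygen O9 and a thiophene ring, attached at the ring carbon next to sulfur, in the reaction `c1ccc(O[C:8]([CH:5]=[C:7]=[O:6])=[O:2])cc1.c1csc([CH:3]=[O:9])c1>>c1ccc(O[C:8]2=[CH:5][C:7](=[O:6])[O:9][C@@H:3](c3cccs3)[O:2]2)cc1`. As drawn, from left to right, this step is a [4+2] cycloaddition of an alpha-oxoketene with a carbonyl compound to a 1,3-dioxin-4-one. The four atoms O2, C8, C5 and C7 of `[O:6]=[C:7]=[CH:5][C:8](=[O:2])Oc1ccccc1` make up an open chain, and the two atoms C3 and O9 of `[O:9]=[CH:3]c1cccs1` supply the remaining link. Two bonds form between the molecules. The ester's carbonyl oxygen O2 attaches to the aldehyde carbon, and O2-C3 is the new bond at that end of the chain. The aldehyde oxygen O9 attaches to the ketene carbon, and C7-O9 is the new bond at the other end. Four bonds of the chain and the aldehyde change their drawn order. C3-O9 drops to a single bond. O2-C8 drops to a single bond. C5-C7 drops to a single bond. C8-C5 rises to a double bond. The product holds a new six-membered ring made of O2, C3, O9, C7, C5 and C8. In it C3 bears hydrogen, the thiophene ring and two ring oxygens, and is a stereocentre; C7 bears O6 as a carbonyl oxygen; C8 bears the phenoxy group. Counted from the complex of the two partners: electronic energies, gas phase, geometries from B3LYP-D3(BJ)/def2-SVP throughout. The two molecules first bind to a complex that lies 5.8 kcal/mol below them at M06-2X/def2-TZVP; from the separated molecules the saddle point stands at 7.4 kcal/mol: the barriers here count from the complex, where the climb starts. 13.2 kcal/mol at M06-2X/def2-TZVP, 12.2 kcal/mol at ωB97M-V/def2-TZVP: this step's barrier moves by -1.0 kcal/mol between the two. Eight of ten of the 248 steps of its class computed alike show a move between -1.5 kcal/mol and -0.7 kcal/mol, with a median of -1.1 kcal/mol: this step lies inside that span. The barrier at M06-2X/def2-TZVP with the class's median added came within 0.4 kcal/mol of the barrier at ωB97M-V/def2-TZVP in eight of ten or more of these steps: allow for as much on a next step of the class. On this step itself 13.2 kcal/mol with the median added gives 12.1 kcal/mol, 0.1 kcal/mol from the 12.2 kcal/mol at ωB97M-V/def2-TZVP: within that allowance; taken as it is, the barrier at M06-2X/def2-TZVP misses that at ωB97M-V/def2-TZVP by 1.0 kcal/mol; this step is itself among the 248 steps counted.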